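`c1[n:4]c2cc(OC)c(cc2cc1NC1CCCCC1)OC.C[CH2:3][Br:5]`

Two bonds are at stake, N4-C3 and C3-Br5, in the reaction as drawn: `c1[n:4]c2cc(OC)c(cc2cc1NC1CCCCC1)OC.C[CH2:3][Br:5]>>C1CCC(CC1)Nc1c[n+:4](c2cc(c(cc2c1)OC)OC)[CH2:3]C.[Br-:5]`. Between the two sides N4-C3 forms, joining the ring nitrogen of the substrate to the methylene carbon of the bromoethane, and C3-Br5 breaks, so that N4 carries a formal positive charge in the product and Br5 stands alone as an anion. What happens here is a substitution of halide by a pyridine-type ring nitrogen.

One saddle point stands between these two sides. How high is it? In which kind of energy is that height told, and what becomes of it in another kind? From where is it counted, and what does a different zero do to it?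

The origin of both geometries and energies is OrbMol v2, which is a neural network potential. For the figures below, the measure is gas-phase electronic energy, from the isolated molecules, unless noted. For the saddle point of this step the computation finds a barrier of 25.0 kcal/mol, in electronic energy, above the separate molecules. The path began from a single starting conformer.

The next kind of energy to place is free energy. Under the treatment of low modes after Grimme, each vibration has an entropy between that of a harmonic oscillator and that of a free rotor, the softer vibrations lying nearer the rotor, while zero-point energy and enthalpy stay harmonic. How does the height of the saddle point respond? In free energy (Grimme's treatment of low modes, 298 K, 1 atm), the barrier counted from the separated molecules is 13.6 kcal/mol higher than in electronic energy. In the calculation the saddle point then carries a barrier of 38.6 kcal/mol, in free energy, above the isolated molecules.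

The remaining question is the zero. The two partners can be counted apart, as so far, or as the pair that they form. Counting from the two partners' complex instead of the separated molecules puts 7.2 kcal/mol on the electronic barrier. The same saddle point carries a barrier of 32.2 kcal/mol, in electronic energy, above the two partners' complex, and beside it stands a barrier of 33.1 kcal/mol, in free energy, above the complex of both partners. The potential imitates ωB97M-V in def2-TZVPD.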